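The forecaster pictured `c1c[c:7]([cH:3][cH:5]c1[C@H]1Oc2c(c(O)c(Cc3ccccc3O)c(c2)OC)C(=O)C1)O.[CH3:6]>>[C@H:3]1([CH:5]C(=CC=[C:7]1O)[C@@H]1CC(=O)c2c(cc(c(c2O)Cc2c(O)cccc2)OC)O1)[CH3:6]` as a methyl radical attacking the para-substituted phenol ring of the substrate. What happens here is an attack of a small carbon radical on a ring carbon of a six-membered aromatic ring. In the substrate C7 carries the hydroxyl group, and C3 and C5 are ring carbons bearing hydrogen, with C3 bonded to both C7 and C5. The methyl carbon is C6. In the product C3 bears C6 and one hydrogen, C5 is drawn as the radical carbon, and the six-membered ring remains. C3-C6 forms, while C5-C3 and C3-C7 drop to single bonds. Everything in the substrate outside the attacked ring is drawn alike on both sides.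

The forecaster reasoned that breaking up the aromatic ring would cost much of the energy gained from the new sigma bond. It reasoned that the addition should be only moderately exothermic and should keep a real electronic barrier. The forecaster judged the methyl radical to be nearly neutral, so polar effects should be small. The forecaster assumed that the hydroxyl group next to C3 would help the delocalised radical only slightly. The forecaster judged C3 to be unhindered and the remote framework to be a spectator. The forecaster reasoned that lost translational and rotational entropy should add a further free-energy cost, because two separated species would combine into one. It expected zero-point and thermal terms to offset part of that cost. The forecaster expected an early transition state for an exothermic radical addition. The forming bond should be long there, with the radical orbital close enough to overlap the ring's pi system.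

For what follows, barriers start from the isolated molecules, as gas-phase free energy (1 atm, 298 K, Grimme's treatment of low modes). A neural network potential named OrbMol v2 produced both energies and geometries. The step comes out with a reaction energy of -3.1 kcal/mol between the isolated, relaxed molecules of both sides. The addition faces a 19.8 kcal/mol barrier. The blind guess of 17.0 kcal/mol for the barrier ended up 2.8 kcal/mol too low. The two ring bonds at C3 have C5-C3 measuring 1.39 Å at the path's start and a C3-C7 distance of 1.39 Å at the path's start. Next come a C5-C3 distance of 1.41 Å in the transition state and a C3-C7 distance of 1.41 Å at the saddle point. Then come a C5-C3 distance of 1.50 Å at the end of the path and a C3-C7 distance of 1.50 Å at the product end of the path. The new bond comes out with a C3-C6 separation of 1.55 Å at the path's product end. The forming bond has a C3-C6 distance of 2.18 Å at the saddle. The guess of 2.30 Å for C3-C6 lay 0.12 Å too long. A single starting conformer underlies the barrier. The potential aims to copy ωB97M-V with def2-TZVPD. To match DFT on steps of this kind, the energy of the separated reactants was raised by four tenths of a kcal/mol.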